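`C=CC[N:1]=[N+:2]=[N-:4].COB(OC)[C:8]#[CH:9]`

N1-C8 and N4-C9: are these the bonds to be made, and is any bond to be broken, in `C=CC[N:1]=[N+:2]=[N-:4].COB(OC)[C:8]#[CH:9]>>C=CC[n:1]1[n:2][n:4][cH:9][c:8]1B(OC)OC`?

As drawn, from left to right, this step is a 1,3-dipolar cycloaddition of an azide to an alkyne.

Both of these bonds form, and the drawing shows no bond broken.

Which molecule brings which atoms? The azide `C=CC[N:1]=[N+:2]=[N-:4]` supplies the chain N1, N2, N4. N1 is the end nitrogen that carries the allyl group, N2 is the central nitrogen with the formal positive charge, and N4 is the bare end nitrogen with the formal negative charge. The alkyne `[CH:9]#[C:8]B(OC)OC` supplies C8 and C9, joined by a triple bond. C8 carries a boron atom with two methoxy groups, and C9 carries a hydrogen.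

Which nitrogen meets which carbon? N1, with the allyl group, bonds to the boron-bearing carbon C8, and N4 bonds to C9.

What is new in the product `C=CC[n:1]1[n:2][n:4][cH:9][c:8]1B(OC)OC`? It has a ring of five atoms, three nitrogens and two carbons. In that ring N1 bears the allyl group, C8 the boron atom and C9 the hydrogen, and the formal charges of the azide are gone.

Both barriers are electronic energies in the gas phase, counted from the complex of the two partners, on geometries from B3LYP-D3(BJ)/def2-SVP. Between B3LYP-D3(BJ)/def2-SVP and ωB97M-V/def2-TZVP this step's barrier moves by +5.1 kcal/mol: from 17.7 kcal/mol to 22.8 kcal/mol. The 93 steps of its class computed alike show +3.9 kcal/mol in the median for that change, eight of ten between +3.0 kcal/mol and +5.0 kcal/mol: this step lies over the upper end of that span. The ωB97M-V/def2-TZVP barrier of a next step computed alike is estimated from its B3LYP-D3(BJ)/def2-SVP barrier by adding the class's median, and 1.1 kcal/mol is the allowance: the sum lay that near in eight of ten or more of the steps counted. With nothing added this step's barriers at B3LYP-D3(BJ)/def2-SVP and at ωB97M-V/def2-TZVP lie 5.1 kcal/mol apart; the sum with the median, 21.6 kcal/mol, is 1.2 kcal/mol off, outside the allowance. This step is one of the 93 steps counted.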